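The ring of atoms in which the bonds change is read from the reaction as drawn, `F[C@H:4]([CH:8]=[CH2:1])[CH2:6][C:7](Cl)=[CH2:2]>>F/[CH:4]=[CH:8]\[CH2:1][CH2:2][C:7](Cl)=[CH2:6]`. Starting at the methylene end C1, the chain of the reactant runs through C8, C4, C6 and C7 to the second methylene end, C2. C1 is double-bonded to C8 and C7 to C2; fluorine stands on C4 and chlorine on C7. Reading across the arrow, C1-C2 forms and C4-C6 breaks. C8-C4 rises to a double bond, and C6-C7 rises to a double bond. C1-C8 drops to a single bond, and C7-C2 drops to a single bond. In the product, C4 still carries the fluorine and C7 the chlorine. The step drawn here, read from left to right, is a Cope rearrangement.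

At the saddle point these six atoms form a ring, in the shape of a boat. The saddle point and the minima on both sides were optimised at B3LYP-D3(BJ)/def2-SVP, and every other level in this discussion is a single point on those geometries. The discussion stays with this one saddle point. What does each of the other levels do to the barrier? How high is the barrier at each level? What energy separates the two ends of the step?

The setting, unless another is named: electronic energy, B3LYP-D3(BJ)/def2-SVP, the gas phase, with a barrier measured from the reactant at its lowest located minimum. In the first single point, with another functional and another basis set, set against B3LYP-D3(BJ)/def2-SVP, M06-2X/6-311+G(d,p)//B3LYP-D3(BJ)/def2-SVP raises the barrier, counted from the reactant at its lowest located minimum, by 4.1 kcal/mol; both barriers are in electronic energy in the gas phase. In the second, with another functional on that same basis set, set against B3LYP-D3(BJ)/def2-SVP, ωB97X-D/6-311+G(d,p)//B3LYP-D3(BJ)/def2-SVP raises the barrier, counted from the reactant at its lowest located minimum, by 6.6 kcal/mol; both barriers are in electronic energy in the gas phase. In the third, with that same functional on another basis set, set against B3LYP-D3(BJ)/def2-SVP, ωB97X-D/def2-TZVP//B3LYP-D3(BJ)/def2-SVP raises the barrier, counted from the reactant at its lowest located minimum, by 6.6 kcal/mol; both barriers are in electronic energy in the gas phase.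

The barriers themselves come in the same order of levels. In the calculation, the barrier in electronic energy above the reactant at its lowest located minimum in the gas phase, always with the saddle point and the minima on both sides as optimised at B3LYP-D3(BJ)/def2-SVP, comes to 38.7 kcal/mol at B3LYP-D3(BJ)/def2-SVP, 42.8 kcal/mol at M06-2X/6-311+G(d,p), 45.3 kcal/mol at ωB97X-D/6-311+G(d,p) and 45.3 kcal/mol at ωB97X-D/def2-TZVP.

Now the two ends of the step. The geometry's own level yields a -0.7 kcal/mol reaction energy at B3LYP-D3(BJ)/def2-SVP in the gas phase, in electronic energy, between the reactant and the product, each at its lowest located minimum. The first single point brings a 0.2 kcal/mol reaction energy at M06-2X/6-311+G(d,p)//B3LYP-D3(BJ)/def2-SVP in the gas phase, in electronic energy, between the reactant and the product, each at its lowest located minimum. The second brings a -0.5 kcal/mol reaction energy at ωB97X-D/6-311+G(d,p)//B3LYP-D3(BJ)/def2-SVP in the gas phase, in electronic energy, between the reactant and the product, each at its lowest located minimum. The third brings a -0.9 kcal/mol reaction energy at ωB97X-D/def2-TZVP//B3LYP-D3(BJ)/def2-SVP in the gas phase, in electronic energy, between the reactant and the product, each at its lowest located minimum.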